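`COC(=O)[C:2](C#N)=[N+:9]=[N-:8].Br[C:4]#[CH:5]`

Let us start with the ring of five atoms in which the bonds change: C2, N9 and N8 from one partner, C5 and C4 from the other. We write the whole reaction up as `COC(=O)[C:2](C#N)=[N+:9]=[N-:8].Br[C:4]#[CH:5]>>COC(=O)[C@@:2]1(C#N)[N:9]=[N:8][CH:5]=[C:4]1Br`. The three-atom partner is `COC(=O)[C:2](C#N)=[N+:9]=[N-:8]`. Its C2 carries a methyl ester group and a cyano group, N9 has the formal positive charge and the terminal N8 the formal negative one. The two-atom partner is `Br[C:4]#[CH:5]`, with bromine on C4 and a hydrogen on C5.

What has to happen as drawn? C2-C4 forms and N8-C5 forms, and that closes the ring. Inside the ring, C2-N9 drops to a single bond, and C4-C5 drops to a double bond. The product is `COC(=O)[C@@:2]1(C#N)[N:9]=[N:8][CH:5]=[C:4]1Br`, a five-membered ring in which C2 keeps both of its groups and sits next to the carbon that bears bromine.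

That leaves us with questions the drawing cannot answer. Where on the path does the transition state lie? How long are the two new bonds there? Do C2-C4 and N8-C5 change together or one after the other? And how high is the climb?

Two conventions go on the board. For energies, the level is B3LYP-D3(BJ)/def2-SVP in the gas phase and the energies are given in electronic energy, unless something else is named; a barrier is counted from the complex of the two partners. For the bonds, by bond order is meant the Wiberg bond order in the IAO basis, by charge the IAO charge.

Now we walk along the path from the reactant end and stop at the top, with our eyes on the two gaps, the carbon-carbon one and the nitrogen-carbon one. 34% into the stretch of the path in which the bonds change, the electronic energy at B3LYP-D3(BJ)/def2-SVP in the gas phase stands at 22.9 kcal/mol above the complex of the two partners; C2-C4 is 2.32 Å long (bond order 0.26), N8-C5 is 2.15 Å long (0.33). As for the place of the saddle point, the transition state comes at 34% of the stretch of the path in which the bonds change.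

The height of that top is what we asked for. From the geometry's own level we get a barrier in electronic energy above the complex of the two partners at B3LYP-D3(BJ)/def2-SVP in the gas phase that comes to 22.9 kcal/mol. Single points on the same geometries yield a barrier in electronic energy above the complex of the two partners at ωB97M-V/def2-TZVP//B3LYP-D3(BJ)/def2-SVP in the gas phase that comes to 26.9 kcal/mol.

Next we go on to the product end of the stretch and look at the same two contacts again, now as ring bonds, and at where the energy stands. 97% into the stretch of the path in which the bonds change, the electronic energy at B3LYP-D3(BJ)/def2-SVP in the gas phase stands at 28.1 kcal/mol below the complex of the two partners; C2-C4 is 1.60 Å long (bond order 0.92), N8-C5 is 1.51 Å long (1.02).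

One question is still open on the board, the one on the sequence of the two new bonds. Followed over the whole stretch, along the path N8-C5 and C2-C4 change together.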